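Notes to self on what "the barrier" of this elimination means. The substrate is `C=C[CH2:6][CH2:2][O:9][C:3](C)=[O:4]`. An acetate group hangs on the methylene carbon C2 through O9, and C2 is joined to C6, which carries H6 and sits next to a vinyl group. The carbonyl oxygen O4 belongs to C3, the same carbon that holds O9 and a methyl group. To reach `C=C[CH:6]=[CH2:2]` and `C[C:3](=[O:9])[OH:4]`, H6-C6 breaks, H6-O4 forms and C2-O9 breaks. C6-C2 and C3-O9 rise to double bonds, and C3-O4 drops to a single bond. The reacting atoms form a ring of six atoms at the transition state.

The forecaster reasoned that the vinyl group next to C6 should let the new double bond conjugate while it develops. It reasoned that this should bring the barrier below that of a plain alkyl acetate. For the reaction energy the forecaster expected the bond balance to cost energy, and it thought that conjugation in the diene would give some of that back.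

Convention before any value: energies are given in electronic energy at ωB97M-V/def2-TZVP//B3LYP-D3(BJ)/def2-SVP in the gas phase, unless something else is named, and a barrier is counted from the reactant at its lowest located minimum. On the bare surface the saddle point has a barrier in electronic energy above the reactant at its lowest located minimum at ωB97M-V/def2-TZVP//B3LYP-D3(BJ)/def2-SVP in the gas phase that comes to 49.9 kcal/mol. On that height: the blind forecast of 42.0 kcal/mol for the barrier in electronic energy above the reactant at its lowest located minimum at ωB97M-V/def2-TZVP//B3LYP-D3(BJ)/def2-SVP in the gas phase was 7.9 kcal/mol too low. The blind forecast of 8.0 kcal/mol for the reaction energy in electronic energy between the separate, relaxed molecules of the two sides at ωB97M-V/def2-TZVP//B3LYP-D3(BJ)/def2-SVP in the gas phase was 6.0 kcal/mol too low.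

Now the kinds of energy, one after another. With vibrations at rest included, going from electronic energy to electronic energy with zero-point energy at B3LYP-D3(BJ)/def2-SVP in the gas phase lowers the barrier, counted from the reactant at its lowest located minimum, by 4.8 kcal/mol. The enthalpy of activation is the difference in enthalpy between the saddle point and the reactant, meaning electronic energy plus zero-point and thermal terms. For this step, going from electronic energy to enthalpy at B3LYP-D3(BJ)/def2-SVP in the gas phase lowers the barrier, counted from the reactant at its lowest located minimum, by 4.7 kcal/mol. One kind further, going from electronic energy to free energy (harmonic, 1 atm) at B3LYP-D3(BJ)/def2-SVP in the gas phase lowers the barrier, counted from the reactant at its lowest located minimum, by 5.1 kcal/mol. With the other treatment of the soft vibrations and the other standard state, the same saddle point has a barrier in free energy (low modes after Grimme, 1 M) above the reactant at its lowest located minimum at ωB97M-V/def2-TZVP//B3LYP-D3(BJ)/def2-SVP in the gas phase that comes to 45.0 kcal/mol.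

Next the levels, geometries untouched: the barrier in electronic energy above the reactant at its lowest located minimum in the gas phase, always with the saddle point and the minima on both sides as optimised at B3LYP-D3(BJ)/def2-SVP, comes to 45.3 kcal/mol at B3LYP-D3(BJ)/def2-SVP, 46.6 kcal/mol at PBE0-D3(BJ)/def2-SVP, 46.1 kcal/mol at PBE0-D3(BJ)/def2-TZVP and 49.9 kcal/mol at ωB97M-V/def2-TZVP. Against the geometry's own level, in electronic energy in the gas phase, the change from B3LYP-D3(BJ)/def2-SVP to PBE0-D3(BJ)/def2-SVP//B3LYP-D3(BJ)/def2-SVP raises the barrier, counted from the reactant at its lowest located minimum, by 1.3 kcal/mol. With the bigger basis, in electronic energy in the gas phase, the change from B3LYP-D3(BJ)/def2-SVP to PBE0-D3(BJ)/def2-TZVP//B3LYP-D3(BJ)/def2-SVP moves the barrier, counted from the reactant at its lowest located minimum, by 0.8 kcal/mol, which counts as about the same.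

Solvent models to finish. For acetonitrile, going from the gas phase to the SMD (solvation model based on density) continuum model of acetonitrile at B3LYP-D3(BJ)/def2-SVP, in electronic energy, moves the barrier, counted from the reactant at its lowest located minimum, by 0.1 kcal/mol, which counts as about the same. For toluene, going from the gas phase to the SMD (solvation model based on density) continuum model of toluene at B3LYP-D3(BJ)/def2-SVP, in electronic energy, moves the barrier, counted from the reactant at its lowest located minimum, by 0.1 kcal/mol, which counts as about the same.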